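`Fc1c(F)c(F)c([C:8]([CH:5]=[C:6]=[O:3])=[O:1])c(F)c1F.[CH:10]#[CH:2]`

A pentafluorophenyl group sits on the carbonyl carbon C8 of the ketene, and C8 is bonded to C5, which bears one hydrogen, in the reaction `Fc1c(F)c(F)c([C:8]([CH:5]=[C:6]=[O:3])=[O:1])c(F)c1F.[CH:10]#[CH:2]>>Fc1c(F)c(F)c(-[c:8]2[cH:5][c:6](=[O:3])[cH:2][cH:10][o:1]2)c(F)c1F`. As drawn, from left to right, this step is a [4+2] cycloaddition of an alpha-oxoketene with an alkyne to a 4H-pyran-4-one. On the ketene side, the reacting chain runs from the carbonyl oxygen O1 through C8 and C5 to C6. This carbon C6 bears no hydrogen and is doubly bonded to both C5 and the oxygen O3. The second molecule is ethyne, whose carbons C10 and C2 are joined by a triple bond and each bear one hydrogen and no other group. Two bonds form. O1-C10 links the carbonyl oxygen of the ketene to one alkyne carbon, and C6-C2 links the ketene carbon to the other. O1-C8 drops to a single bond. C8-C5 rises to a double bond. C5-C6 drops to a single bond. C10-C2 changes from a triple bond to a double bond. The ring of the product has six atoms: O1, C8, C5, C6, C2 and C10. Within it, C6, bearing O3, is bonded to C5 and C2, and C8, bearing the pentafluorophenyl group, is bonded to O1 and C5. Every barrier here is an electronic energy at B3LYP-D3(BJ)/def2-SVP; the geometries are those optimised in the gas phase, and a solvent model enters by single-point energies on them; each barrier stands above the separated molecules. From the gas phase to a conductor-like polarizable continuum model of toluene this step's barrier goes from 14.0 kcal/mol to 15.6 kcal/mol; the shift with the change of medium is +1.6 kcal/mol. Taking the 277 counted steps of the class together, a median shift of +1.4 kcal/mol is found, and a span of +0.8 kcal/mol to +1.8 kcal/mol for eight of ten; this step is one of the counted; it lies within that span. For a further step that belongs to this class, the barrier in the conductor-like model of toluene is estimated as the one in the gas phase plus 1.4 kcal/mol; that estimate has a margin of 0.6 kcal/mol (so far does the span reach from its median); such a margin leaves the continuum model's own error aside. Taking this step as the case, 14.0 kcal/mol plus 1.4 kcal/mol is 15.4 kcal/mol, beside 15.6 kcal/mol computed in the conductor-like model of toluene; the gap, 0.2 kcal/mol, lies inside the margin; with nothing added the gap would be 1.6 kcal/mol. On the same geometries the more reliable ωB97M-V/def2-TZVP gives this step a gas-phase barrier of 21.7 kcal/mol.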